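The ring of atoms in which the bonds change, six of them at the saddle point, belongs to this step: `[H]/[N:6]=[C:5](\C)[CH:7]([NH2:3])[CH2:2]C>>[H]/[N:3]=[CH:7]/[C:5](C)([NH2:6])[CH2:2]C`. This step is classed by the bonds that change in it: a carbon-carbon bond forms, a hydrogen-nitrogen bond forms, a carbon-carbon bond breaks, a hydrogen-nitrogen bond breaks, a carbon-nitrogen single bond becomes a double bond and a carbon-nitrogen double bond becomes a single bond; the other members are steps that start from one molecule, taken from two public data sets and computed anew, that share this pattern. For the class it counts which bonds change and which of them share an atom, nothing else in the molecule; no member has more than 10 non-hydrogen atoms. The reactant is an open chain of five carbons with two nitrogens on it. C5 is an imine carbon: it carries a methyl group, a double bond to N6 and a single bond to C7, and N6 bears one hydrogen. C7 carries one hydrogen and has three further neighbours: C5, the amino nitrogen N3 and C2. N3 bears two hydrogens, and H3 is one of them. C2 is the methylene carbon of an ethyl group. At the saddle point the ring of reacting atoms runs C5, C2, C7, N3, H3, N6 and back to C5. The ethyl group changes its carbon: C2-C7 breaks and C5-C2 forms. H3 changes its nitrogen: N3-H3 breaks and N6-H3 forms. C7-N3 rises to a double bond and C5-N6 drops to a single bond. The product has its imine at the end of the chain, on C7, with one hydrogen on N3; C5 is now a quaternary carbon bearing the methyl group, the ethyl group, the amino nitrogen N6 and C7. In this class one molecule passes through the saddle point; its barriers here are measured from the minimum at the reactant end of the path, at B3LYP-D3(BJ)/def2-SVP, gas phase, on that level's own geometries and harmonic frequencies. No vibration is ever at rest; what all of them keep at absolute zero is the zero-point energy, and its change enters the barrier. This step's barrier goes from 51.2 kcal/mol in electronic energy to 48.4 kcal/mol with zero-point energy: by -2.8 kcal/mol. 39 steps counted for the class: a median correction of -3.5 kcal/mol, four in five between -4.8 kcal/mol and -2.6 kcal/mol; this step's correction lies inside that range. An estimate for a further step of the class: its electronic barrier with 3.5 kcal/mol taken off, give or take 1.3 kcal/mol; at least four counted steps in five bear that out. Here: 51.2 kcal/mol less 3.5 kcal/mol leaves 47.7 kcal/mol, against 48.4 kcal/mol computed: 0.7 kcal/mol apart, inside the margin.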